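`C[Si](C)(C)[C:8]#[N+:2][O-:1].CO[C:7]#[CH:9]`

The trimethylsilyl group sits on C8 and the methoxy group on C7, while C9 carries only a hydrogen, as drawn in `C[Si](C)(C)[C:8]#[N+:2][O-:1].CO[C:7]#[CH:9]>>CO[c:7]1[c:8]([Si](C)(C)C)[n:2][o:1][cH:9]1`. C8 is triply bonded to N2, which bears a positive formal charge, and N2 is bonded to O1, which bears a negative formal charge. C7 and C9 are joined by a triple bond, and C9 is the open end of that alkyne.

Which bonds must form to reach the product? Two bonds form, C8-C7 and O1-C9. The atoms C7, C8, N2, O1 and C9 then make up a ring of five atoms in the product, with the trimethylsilyl group still on C8 and the methoxy group still on C7.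

The step drawn here, read from left to right, is a 1,3-dipolar cycloaddition of a nitrile oxide to an alkyne.

Where do the energies of this step come from? The saddle point and the minima on both sides were optimised at B3LYP-D3(BJ)/def2-SVP in the gas phase, and at the saddle point the reacting atoms form a ring of five atoms. Every other level named below is a single point on those geometries. Three questions are open. How high is the barrier at the geometry's own level? What is the reaction energy there? What do these two quantities come to at the other levels?

The geometry's own level settles the first two. Energies are given in electronic energy at B3LYP-D3(BJ)/def2-SVP in the gas phase and a barrier is counted from the separated molecules, unless something else is named. The step as drawn has a barrier of 14.2 kcal/mol in electronic energy above the separated molecules at B3LYP-D3(BJ)/def2-SVP in the gas phase. Its two ends are separated by a reaction energy that comes to -71.9 kcal/mol in electronic energy between the separate, relaxed molecules of the two sides at B3LYP-D3(BJ)/def2-SVP in the gas phase.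

Now one functional after another: what does B3LYP/def2-SVP give, with the basis set of the geometry's own level kept? On those geometries the step has a barrier of 21.0 kcal/mol in electronic energy above the separated molecules at B3LYP/def2-SVP//B3LYP-D3(BJ)/def2-SVP in the gas phase. Beside it stands a reaction energy that comes to -65.2 kcal/mol in electronic energy between the separate, relaxed molecules of the two sides at B3LYP/def2-SVP//B3LYP-D3(BJ)/def2-SVP in the gas phase. In electronic energy in the gas phase, the change from B3LYP-D3(BJ)/def2-SVP to B3LYP/def2-SVP//B3LYP-D3(BJ)/def2-SVP raises the barrier, counted from the separated molecules, by 6.8 kcal/mol.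

Then one basis set after another, with the functional of the geometry's own level kept. What does B3LYP-D3(BJ)/6-31G(d) give? On the same geometries the step has a barrier of 12.9 kcal/mol in electronic energy above the separated molecules at B3LYP-D3(BJ)/6-31G(d)//B3LYP-D3(BJ)/def2-SVP in the gas phase. With it comes a reaction energy that comes to -75.8 kcal/mol in electronic energy between the separate, relaxed molecules of the two sides at B3LYP-D3(BJ)/6-31G(d)//B3LYP-D3(BJ)/def2-SVP in the gas phase. In electronic energy in the gas phase, the change from B3LYP-D3(BJ)/def2-SVP to B3LYP-D3(BJ)/6-31G(d)//B3LYP-D3(BJ)/def2-SVP lowers the barrier, counted from the separated molecules, by 1.3 kcal/mol.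

One basis set remains. What does B3LYP-D3(BJ)/def2-TZVP give on the same structures? Here, on those geometries, the step has a barrier of 18.0 kcal/mol in electronic energy above the separated molecules at B3LYP-D3(BJ)/def2-TZVP//B3LYP-D3(BJ)/def2-SVP in the gas phase. With it comes a reaction energy that comes to -65.2 kcal/mol in electronic energy between the separate, relaxed molecules of the two sides at B3LYP-D3(BJ)/def2-TZVP//B3LYP-D3(BJ)/def2-SVP in the gas phase. In electronic energy in the gas phase, the change from B3LYP-D3(BJ)/def2-SVP to B3LYP-D3(BJ)/def2-TZVP//B3LYP-D3(BJ)/def2-SVP raises the barrier, counted from the separated molecules, by 3.8 kcal/mol.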